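Which bonds have to change in `Fc1ccc([C:7]2=[CH:2][C@H:1]3O[C@@H:8]2[CH:4]=[CH:3]3)cc1>>Fc1ccc(-[c:7]2[cH:2][cH:1]o[cH:8]2)cc1.[CH:3]#[CH:4]`? C1-C3 and C8-C4 have to break, and the drawn structures show no bond that forms. The oxygen bridges C1 and C8 in the reactant, and both atoms keep it in `Fc1ccc(-[c:7]2[cH:2][cH:1]o[cH:8]2)cc1`. The fluorophenyl group stands on C7. C1-C2 rises to a double bond, C7-C8 rises to a double bond, and C2-C7 drops to a single bond. C4-C3 rises to a triple bond in `C#C`. As drawn, from left to right, this step is a retro-Diels-Alder loss of an alkyne from a 7-oxanorbornadiene to a furan.

What does a sceptic have to know before trusting any energy for this step? First, where the structures come from. The saddle point and the minima on both sides were optimised at B3LYP-D3(BJ)/def2-SVP, and every other level named here is a single point on those geometries. Three questions are then open. How high is the saddle point above the reactant? How large is the reaction energy? And what becomes of each number once the level is changed?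

The level is B3LYP-D3(BJ)/def2-SVP in the gas phase and the energies are given in electronic energy, unless something else is named; a barrier is counted from the reactant at its lowest located minimum. The calculation returns a 37.1 kcal/mol barrier in electronic energy above the reactant at its lowest located minimum at B3LYP-D3(BJ)/def2-SVP in the gas phase. The overall step comes with a reaction energy in electronic energy between the separate, relaxed molecules of the two sides at B3LYP-D3(BJ)/def2-SVP in the gas phase that comes to 15.4 kcal/mol.

Now the single points. What does M06-2X/6-31G(d) make of this saddle point? Computed there, the step faces a 41.3 kcal/mol barrier in electronic energy above the reactant at its lowest located minimum at M06-2X/6-31G(d)//B3LYP-D3(BJ)/def2-SVP in the gas phase. For the overall step there is a reaction energy in electronic energy between the separate, relaxed molecules of the two sides at M06-2X/6-31G(d)//B3LYP-D3(BJ)/def2-SVP in the gas phase that comes to 18.7 kcal/mol. How large is the shift against the level of the geometry? In electronic energy in the gas phase, the change from B3LYP-D3(BJ)/def2-SVP to M06-2X/6-31G(d)//B3LYP-D3(BJ)/def2-SVP raises the barrier, counted from the reactant at its lowest located minimum, by 4.2 kcal/mol.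

The same questions go to the next single point. This single point assigns the step a 41.5 kcal/mol barrier in electronic energy above the reactant at its lowest located minimum at PBE0-D3(BJ)/def2-TZVP//B3LYP-D3(BJ)/def2-SVP in the gas phase. The overall step carries a reaction energy in electronic energy between the separate, relaxed molecules of the two sides at PBE0-D3(BJ)/def2-TZVP//B3LYP-D3(BJ)/def2-SVP in the gas phase that comes to 21.4 kcal/mol. And the shift? In electronic energy in the gas phase, the change from B3LYP-D3(BJ)/def2-SVP to PBE0-D3(BJ)/def2-TZVP//B3LYP-D3(BJ)/def2-SVP raises the barrier, counted from the reactant at its lowest located minimum, by 4.5 kcal/mol.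

There remains one further single point, and a sceptic asks it the same three things. The saddle point now stands at a 42.8 kcal/mol barrier in electronic energy above the reactant at its lowest located minimum at ωB97X-D/6-311+G(d,p)//B3LYP-D3(BJ)/def2-SVP in the gas phase. The overall step shows a reaction energy in electronic energy between the separate, relaxed molecules of the two sides at ωB97X-D/6-311+G(d,p)//B3LYP-D3(BJ)/def2-SVP in the gas phase that comes to 16.6 kcal/mol. What is the shift this time? In electronic energy in the gas phase, the change from B3LYP-D3(BJ)/def2-SVP to ωB97X-D/6-311+G(d,p)//B3LYP-D3(BJ)/def2-SVP raises the barrier, counted from the reactant at its lowest located minimum, by 5.7 kcal/mol.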